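`FC(F)/[C:4](=[O+:9]/[O-:6])[CH:7](F)F>>FC(F)[C:4]([O:9][OH:6])=[C:7](F)F`

`C1COC(/[C:4](=[O+:9]/[O-:6])[CH:7]2OCCO2)O1>>C1COC([C:4]([O:9][OH:6])=[C:7]2OCCO2)O1`

The two reactions drawn here belong to one class: read from left to right, each is a 1,4-shift of a hydrogen from the syn alkyl group of a carbonyl oxide to its end oxygen.

One thing differs between the two drawings: the group on C4. The difluoromethyl member carries two difluoromethyl groups there, and the 1,3-dioxolan-2-yl member carries two 1,3-dioxolan-2-yl groups. Each of these is a five-membered ring with two oxygens, attached through the carbon between them.

The rest is common to both. C4 is the carbon of the carbonyl oxide, double-bonded to O9, which bears a positive charge, and O6 at the end bears a negative one. H7 passes from C7 to O6: the H7-O6 bond forms and the H7-C7 bond breaks. C7-C4 rises to a double bond, and C4-O9 drops to a single bond.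

C7 belongs to one of the two groups on C4. In the difluoromethyl member it holds H7 and two fluorines; in the 1,3-dioxolan-2-yl member, H7 and two ring oxygens. The second group stands on C4, a reacting atom, next to C7, and none of its own bonds changes.

Each product is a neutral vinyl hydroperoxide, with O6 carrying the former H7 and O9 linking O6 to C4. In the difluoromethyl member C7 ends as a difluoromethylene end; in the 1,3-dioxolan-2-yl member it stays in its ring.

At 1.0 kcal/mol or less a gap counts as too close to call; all barriers here are electronic energies in the gas phase; the two barriers have one kind of zero: the reactant at its lowest located minimum; both levels are asked on one set of geometries, optimised at B3LYP-D3(BJ)/def2-SVP.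

The difluoromethyl member's barrier stands at 24.8 kcal/mol and the 1,3-dioxolan-2-yl member's at 22.7 kcal/mol at B3LYP-D3(BJ)/def2-SVP; the 1,3-dioxolan-2-yl member's is the lower by 2.1 kcal/mol.

At B3LYP-D3(BJ)/def2-TZVP one finds a barrier of 26.0 kcal/mol for the difluoromethyl member and of 23.9 kcal/mol for the 1,3-dioxolan-2-yl member: the two lie 2.1 kcal/mol apart, and the 1,3-dioxolan-2-yl member has the lower barrier.

The change from B3LYP-D3(BJ)/def2-SVP to B3LYP-D3(BJ)/def2-TZVP moves the difluoromethyl member's barrier by +1.2 kcal/mol and the 1,3-dioxolan-2-yl member's by +1.2 kcal/mol; the gap, the 1,3-dioxolan-2-yl member's barrier less the difluoromethyl member's, stays at -2.1 kcal/mol: no move, to the tenth.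

With 82 pairs of 38 reactions of this class counted, barriers move by 1.4 kcal/mol in the median, gaps by 0.4 kcal/mol, each taken without its sign; in eight of ten pairs the gap moves by 0.9 kcal/mol at most; the order that is called at B3LYP-D3(BJ)/def2-SVP, in 54 pairs, stands at B3LYP-D3(BJ)/def2-TZVP in 51, is turned round in none and is too close to call in 3; this pair is one of those counted.

As for a further pair of this class, the gap at B3LYP-D3(BJ)/def2-SVP stands for the gap at B3LYP-D3(BJ)/def2-TZVP, give or take 0.9 kcal/mol in eight cases of ten; a single barrier is another matter: its median move, 1.4 kcal/mol, is at least twice the gap's, 0.4 kcal/mol; what is counted is how the change of level carries through a pair, not the error of either level.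

This pair's gap moves by 0.0 kcal/mol, within the 0.9 kcal/mol that eight of ten keep; the 1,3-dioxolan-2-yl member has the lower barrier at B3LYP-D3(BJ)/def2-SVP and at B3LYP-D3(BJ)/def2-TZVP alike: the order holds.

How often such an estimate holds was counted on some computed cases of the class; for further cases it may hold less often.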